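In `C=[CH:7]C/[CH:5]=[CH:6]/C>>C=[C:7]1C[CH:5]1[CH2:6]C`, a methyl group sits on C6, one methylene carbon sits between C5 and C7, and a terminal methylene group is double-bonded to C7. The steps of one class all share one pattern of changing bonds between the same elements; in this step a carbon-carbon bond forms, a carbon-hydrogen bond forms, a carbon-hydrogen bond breaks and a carbon-carbon double bond becomes a single bond; the members are steps that start from one molecule, taken from a public data set and computed anew. Membership goes by the changing bonds and by which of them share an atom, not by what else the molecule bears; the largest member has 9 non-hydrogen atoms. The reactant is an open chain of six carbons with two carbon-carbon double bonds, one at the end of the chain and one inside it, kept apart by that methylene carbon. C7 is the inner carbon of the end double bond and bears one hydrogen, H7. C5 and C6 make up the inner double bond; each bears one hydrogen of its own, and the methyl group and the methylene carbon are drawn trans across it. The C7-H7 bond breaks and the C6-H7 bond forms, which carries H7 across to C6. The new C5-C7 bond forms in the same step, and C5-C6 drops to a single bond. At the saddle point the reacting atoms C5, C6, H7 and C7 form a ring of four atoms. The product has a new three-membered carbon ring made of C5, C7 and the old linking methylene carbon. C7 now bears no hydrogen and carries the double bond to the terminal methylene group, while C5 bears an ethyl group, made of C6 and the methyl group. On geometries from B3LYP-D3(BJ)/def2-SVP throughout: electronic energies in the gas phase, with barriers from the minimum at the reactant end of the path. 86.3 kcal/mol at B3LYP/def2-SVP, 85.1 kcal/mol at B3LYP-D3(BJ)/def2-SVP: this step's barrier moves by -1.2 kcal/mol between the two. Its class, 53 steps computed alike, has a median of +0.1 kcal/mol for that change, with eight of ten from -0.6 kcal/mol to +0.7 kcal/mol: this step lies under the lower end of that span. The class's median move is small, +0.1 kcal/mol, so it is the allowance that counts; for a next step computed alike expect the barrier at B3LYP-D3(BJ)/def2-SVP within 0.7 kcal/mol of its barrier at B3LYP/def2-SVP plus the class's median: in the class itself that held for eight of ten or more of the steps. Taken as it is, this step's barrier at B3LYP/def2-SVP misses the one at B3LYP-D3(BJ)/def2-SVP by 1.2 kcal/mol; adding the median gives 86.4 kcal/mol and leaves 1.3 kcal/mol: outside the allowance; here the barrier at B3LYP/def2-SVP taken as it is lies nearer than the sum. This step is one of the 53 steps counted.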